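`FC(F)C[C:5]#[CH:3].C[S:2][OH:4]`

How high is the barrier of the step below, and on which choices does the quoted number depend?

The alkyne carbon C3 is terminal and carries a hydrogen. Its neighbour C5 carries a methylene group, and that methylene bears the difluoromethyl end. In the other partner, S2 carries a methyl group and O4, and O4 carries H4. The step as drawn is `FC(F)C[C:5]#[CH:3].C[S:2][OH:4]>>C[S@@:2]([C:5](CC(F)F)=[CH2:3])=[O:4]`. The step drawn here, read from left to right, is a syn addition of a sulfenic acid to an alkyne over five centres, giving the vinyl sulfoxide. Two bonds form, C3-H4 and C5-S2, and O4-H4 breaks. C3-C5, a triple bond on the left, stands as a double bond on the right, and S2-O4 goes from a single to a double bond.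

Three questions are open. How high does the saddle point lie? From where is that height counted? What do other levels of theory and other media give for the same structures?

Throughout, energies are given in electronic energy at ωB97M-V/def2-TZVP//B3LYP-D3(BJ)/def2-SVP in the gas phase and a barrier is counted from the separated molecules, unless something else is named. The calculation gives the saddle point a barrier of 12.9 kcal/mol at ωB97M-V/def2-TZVP//B3LYP-D3(BJ)/def2-SVP in the gas phase, in electronic energy, above the separated molecules.

The separated molecules are one starting point. The two partners also form a complex at the reactant end of the path, and that minimum is a second one. The same saddle point has a barrier of 19.1 kcal/mol at ωB97M-V/def2-TZVP//B3LYP-D3(BJ)/def2-SVP in the gas phase, in electronic energy, above the complex of the two partners. How far apart do the two zeros lie at the level of the optimisation? Counted from the complex of the two partners the barrier in electronic energy at B3LYP-D3(BJ)/def2-SVP in the gas phase is 9.6 kcal/mol higher than counted from the separated molecules. The depth of the complex is no sharp number here: in a double-zeta basis close partners borrow each other's basis functions, and that lowers both the complex and the transition state by a few kcal/mol against the separated molecules.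

The next matter is the level of theory, with the structures held as they are. With the saddle point and the minima on both sides kept as optimised at B3LYP-D3(BJ)/def2-SVP, the barrier in electronic energy above the separated molecules in the gas phase comes to 7.2 kcal/mol at B3LYP-D3(BJ)/def2-SVP, 7.6 kcal/mol at B3LYP-D3(BJ)/6-31G(d), 5.3 kcal/mol at PBE0-D3(BJ)/def2-TZVP and 12.9 kcal/mol at ωB97M-V/def2-TZVP. Each single-point level can then be set against the level of the geometry. In electronic energy in the gas phase, the change from B3LYP-D3(BJ)/def2-SVP to B3LYP-D3(BJ)/6-31G(d)//B3LYP-D3(BJ)/def2-SVP moves the barrier, counted from the separated molecules, by 0.4 kcal/mol: the two values count as about the same. In electronic energy in the gas phase, the change from B3LYP-D3(BJ)/def2-SVP to PBE0-D3(BJ)/def2-TZVP//B3LYP-D3(BJ)/def2-SVP lowers the barrier, counted from the separated molecules, by 1.9 kcal/mol.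

Last come the continuum models, two for each of two solvents. For the first solvent, at B3LYP-D3(BJ)/def2-SVP, in electronic energy, a conductor-like polarizable continuum model of acetonitrile in place of the gas phase raises the barrier, counted from the separated molecules, by 2.7 kcal/mol, and at B3LYP-D3(BJ)/def2-SVP, in electronic energy, the SMD (solvation model based on density) continuum model of acetonitrile in place of the gas phase raises the barrier, counted from the separated molecules, by 2.5 kcal/mol. For the second solvent, at B3LYP-D3(BJ)/def2-SVP, in electronic energy, a conductor-like polarizable continuum model of toluene in place of the gas phase raises the barrier, counted from the separated molecules, by 1.6 kcal/mol, and at B3LYP-D3(BJ)/def2-SVP, in electronic energy, the SMD (solvation model based on density) continuum model of toluene in place of the gas phase raises the barrier, counted from the separated molecules, by 1.4 kcal/mol.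

Where does the step lead? The path has a reaction energy of -16.9 kcal/mol at B3LYP-D3(BJ)/def2-SVP in the gas phase, in electronic energy, between the minima at the two ends of the path. The step shows a reaction energy of -24.5 kcal/mol at ωB97M-V/def2-TZVP//B3LYP-D3(BJ)/def2-SVP in the gas phase, in electronic energy, between the minima at the two ends of the path.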